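The 4-bromophenyl member: `C[C:2]1(C)[CH:4]=[C:8](c2ccc(Br)cc2)[CH:3]=[CH:7][S:1]1>>C[C:2](C)=[CH:4]/[C:8](c1ccc(Br)cc1)=[CH:3]\[CH:7]=[S:1]`. The dimethoxymethyl member: `COC(OC)[C:8]1=[CH:4][C:2](C)(C)[S:1][CH:7]=[CH:3]1>>COC(OC)/[C:8]([CH:4]=[C:2](C)C)=[CH:3]/[CH:7]=[S:1]`. Taken from left to right as drawn, each of the two reactions is a six-electron ring opening of a 2H-thiopyran, in which the bond from sulfur to the saturated ring carbon breaks, to an open-chain thiocarbonyl compound with a cis middle double bond.

Same in both: everything in the skeleton apart from one group. Each left-hand side is a six-membered ring of one sulfur and five carbons. Its atoms in sequence are S1, C2, C4, C8, C3 and C7, with C7 bonded back to S1. C2 is the saturated ring carbon and carries two methyl groups. The drawn double bonds on the left are C4-C8 and C3-C7. Each right-hand side is an open chain, its atoms in sequence being S1, C7, C3, C8, C4 and C2, with sulfur at one end and the two methyl groups on C2 at the other.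

Changes, identical for both members: S1-C2 breaks. No pair of atoms is bonded on the right that was unbonded on the left. S1-C7 rises to a double bond, C2-C4 rises to a double bond, and C8-C3 rises to a double bond. C4-C8 drops to a single bond, and C3-C7 drops to a single bond.

The one changed group stands on C8: a 4-bromophenyl ring, bonded through a ring carbon, in the 4-bromophenyl member; in the dimethoxymethyl member, a carbon bearing two methoxy groups. C8 is itself an atom whose bonds change. The group stands directly on it on both sides: on the left C8 is a ring atom between C4 and C3, and on the right it is a chain atom between the same two.

A reaction energy is, for both members, the difference between the reactant and the product, each at its lowest located minimum, left-hand side subtracted from right-hand side; the four numbers rest on the structures optimised at B3LYP-D3(BJ)/def2-SVP; reaction energies are ranked with their signs, the more negative being the lower, and not ranked at 1.0 kcal/mol or less apart; the reaction energies compared are electronic ones, for the gas phase.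

At B3LYP-D3(BJ)/def2-SVP the reaction energy of the 4-bromophenyl member is 14.5 kcal/mol and that of the dimethoxymethyl member 14.9 kcal/mol, 0.4 kcal/mol from each other: no lower member is named.

The 4-bromophenyl member has a reaction energy of 14.3 kcal/mol at B3LYP-D3(BJ)/def2-TZVP, the dimethoxymethyl member one of 13.2 kcal/mol: the dimethoxymethyl member is lower in reaction energy by 1.1 kcal/mol.

The dimethoxymethyl member's reaction energy less the 4-bromophenyl member's equals the energy of an exchange on paper, in which the dimethoxymethyl member's reaction runs forwards and the 4-bromophenyl member's backwards.

The step from B3LYP-D3(BJ)/def2-SVP to B3LYP-D3(BJ)/def2-TZVP changes the reaction energy of the 4-bromophenyl member by -0.2 kcal/mol and that of the dimethoxymethyl member by -1.7 kcal/mol; that takes the difference from +0.4 kcal/mol to -1.1 kcal/mol: a change of 1.5 kcal/mol.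

For 263 counted pairs from 242 reactions of the class, signs aside, the median is 0.6 kcal/mol for a reaction energy's shift and 0.4 kcal/mol for a difference's change, and 0.7 kcal/mol bounds the change in eight pairs out of ten; 222 pairs can be ranked at B3LYP-D3(BJ)/def2-SVP, and at B3LYP-D3(BJ)/def2-TZVP the ranking is unchanged in 216, reversed in none and lost, as too close, in 6; this pair is one of the pairs counted for the class.

For a pair of the class that was not counted, take the difference at B3LYP-D3(BJ)/def2-TZVP to be its value at B3LYP-D3(BJ)/def2-SVP: within 0.7 kcal/mol of that value eight times out of ten; of the 222 ranked pairs the ranking survives in 216; a difference changes by 0.4 kcal/mol in the median, a reaction energy on its own shifts by 0.6 kcal/mol: more, though not twice as much; whether either level is right in itself, these counts do not say.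

This pair: a change of 1.5 kcal/mol in the difference, outside the 0.7 kcal/mol that covers eight pairs in ten; the call is too close at B3LYP-D3(BJ)/def2-SVP; at B3LYP-D3(BJ)/def2-TZVP the lower reaction energy belongs to the dimethoxymethyl member.

How often such an estimate holds was counted on some computed cases of the class; for further cases it may hold less often.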